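`CCC[C:5]#[N+:6][S-:9].CC/[CH:2]=[N:8]/C`

The two bonds to be made are C5-N8 and S9-C2, in the step `CCC[C:5]#[N+:6][S-:9].CC/[CH:2]=[N:8]/C>>CCC[C:5]1=[N:6][S:9][C@@H:2](CC)[N:8]1C`. The step drawn here, read from left to right, is a 1,3-dipolar cycloaddition of a nitrile sulfide to an imine.

Read the left side atom by atom. In `CCC[C:5]#[N+:6][S-:9]`, C5 carries the propyl chain and a triple bond to N6. N6 bears the formal positive charge and is bonded to S9, which bears the formal negative charge. The chain of atoms C5, N6 and S9 has C5 and S9 as its two ends. In `CC/[CH:2]=[N:8]/C`, C2 carries an ethyl group, one hydrogen and a double bond to N8, and N8 carries a methyl group. C2 and N8 are the two ends of that double bond. The new bonds join these ends by the labels: C5 goes to N8, and S9 goes to C2. N6 takes part in neither new bond, and it stays bonded to both C5 and S9.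

The product holds a five-membered ring. Its ring atoms, in order around it, are C5, N6, S9, C2 and N8. C5-N6, drawn triple on the left, is drawn double on the right, and N8-C2 drops to a single bond. Both formal charges are gone from the drawing of the product, and C2 is drawn as a stereocentre there. The propyl, ethyl and methyl groups keep their places on C5, C2 and N8.

Two conventions hold for everything that comes next. Along the path, unless something else is named, barriers are counted from the complex of the two partners and given in electronic energy, in the gas phase, at B3LYP-D3(BJ)/def2-SVP. The charges are IAO charges and the bond orders are of Wiberg's kind, in the IAO basis.

Where on the path does the transition state lie? The transition state comes at 24% of the stretch of the path in which the bonds change. The atoms to watch there are C5 and N8 on one side, S9 and C2 on the other. 24% into the stretch of the path in which the bonds change, the electronic energy at B3LYP-D3(BJ)/def2-SVP in the gas phase stands at 9.9 kcal/mol above the complex of the two partners; C5-N8 is 2.08 Å long (bond order 0.30), S9-C2 is 2.81 Å long (0.20).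

How far have the two forming bonds come at the transition state? Early or late is judged here by the bond orders: on average the two forming bonds have come 24% of their way at the transition state (early under 40%, late over 60%), which makes it early; the place on the way, in per cent of the stretch, is a second measure.

How high is the barrier? The calculation gives a barrier that comes to 9.9 kcal/mol above the complex of the two partners, in electronic energy at B3LYP-D3(BJ)/def2-SVP in the gas phase. Beside it stands a barrier that comes to 12.3 kcal/mol above the complex of the two partners, in electronic energy at ωB97M-V/def2-TZVP//B3LYP-D3(BJ)/def2-SVP in the gas phase.

Where do C5-N8 and S9-C2 stand at a point beyond the transition state? 49% into the stretch of the path in which the bonds change, the electronic energy at B3LYP-D3(BJ)/def2-SVP in the gas phase stands at 3.9 kcal/mol below the complex of the two partners; C5-N8 is 1.56 Å long (bond order 0.86), S9-C2 is 2.60 Å long (0.50).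

From the point at 49% of that stretch the energy has 24.9 kcal/mol yet to fall to the minimum at the product end of the path. The step has a reaction energy of -28.8 kcal/mol between the minima at the two ends of the path, in electronic energy at B3LYP-D3(BJ)/def2-SVP in the gas phase.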